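Read the reactant `[O:6]=[CH:4]C[C:5]1([OH:2])[CH:1]=CC1` as drawn. C5 is a ring carbon of a four-membered ring that holds one double bond, and it has no hydrogen. It carries the hydroxyl group, O2 with H2, and a side chain of one methylene group that stops in the aldehyde, C4 doubly bonded to O6. C1 is the alkene carbon of the ring that is bonded to C5. In the product `[O:2]=[C:5]1CC=[CH:1][CH:4]([OH:6])C1` the ring has six members, C5 is a ketone carbon and C4 bears a hydroxyl group.

Setting the two drawings side by side gives the list of changes. C4-C1 forms and C5-C1 breaks, so the alkene carbon is handed from the carbinol carbon to the aldehyde carbon. O6-H2 forms and O2-H2 breaks, so the hydrogen changes oxygen. C5-O2 rises to a double bond, and C4-O6 drops to a single bond. The six reacting atoms, H2, O2, C5, C1, C4 and O6, make up a ring at the saddle point.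

What would one guess from the structures alone? The forecaster reasoned that opening the small ring into a six-membered one should put the product below the reactant, and that this should help the barrier. It also judged that shifting a carbon between two carbons in a neutral molecule with no catalyst would be costly in itself, and it expected the release of energy to cap the cost. For the geometry the forecaster pictured the carbon-carbon changes as the main motion. It reasoned that O6 would take on alkoxide-like charge as the new carbon-carbon bond grows, so that O6 should pull H2 toward itself. The forecaster therefore expected a proton shared between the two oxygens, and it expected the old oxygen-hydrogen bond to have given up more than the new one had taken up.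

Now the saddle point itself, where the calculation gives lengths of 2.20 Å for C4-C1 and 1.58 Å for O6-H2 and 2.20 Å for C5-C1 and 1.04 Å for O2-H2 at the transition state. On the new bond to hydrogen, the forecast of 1.26 Å for O6-H2 came out 0.32 Å too short. On the old one, the forecast of 1.18 Å for O2-H2 came out 0.14 Å too long, which counts as a hit.

How far has each bond come? A word on the yardstick: bond orders are Wiberg bond orders in the IAO basis and charges are IAO charges, at B3LYP-D3(BJ)/def2-SVP on the data set's geometries. For the two carbon-carbon bonds the calculation finds that C5-C1 has made 69% of its change in bond order at the transition state, and C4-C1 has made 37% of its change in bond order. For the hydrogen it finds that O2-H2 has made 21% of its change in bond order, and O6-H2 has made 20% of its change in bond order. On the two bonds to hydrogen, the blind forecast that O2-H2 would be further along than O6-H2 at the transition state does not hold: at the transition state, O2-H2 and O6-H2 are about equally far along. Between the two kinds of change, C5-C1 is further along than O2-H2 at the transition state. Where does the charge sit on the carbon being handed over and on the oxygen that receives the hydrogen? The calculation puts -0.32 e on C1 at the transition state and -0.49 e on O6. As to the saddle point as a whole, on average the four forming and breaking bonds stand at 37% of their change in bond order, and this is an early transition state.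

That leaves the energies, and the convention comes with them: barriers are counted from the reactant as the data set optimised it on its own; unless something else is named they are given in electronic energy, in the gas phase, at B3LYP-D3/TZVP. The energies are the RGD1 data set's own, at B3LYP-D3/TZVP; the set assigned the saddle point to this reaction with a trained classifier and reports no path followed from it at a DFT level; bond orders and charges are ours, at B3LYP-D3(BJ)/def2-SVP on the data set's geometries. For the forward step the calculation gives a barrier of 48.2 kcal/mol in electronic energy at B3LYP-D3/TZVP in the gas phase (above the reactant as the data set optimised it on its own). On that height, the blind forecast of 36.0 kcal/mol for the barrier in electronic energy at B3LYP-D3/TZVP in the gas phase (above the reactant as the data set optimised it on its own) came out 12.2 kcal/mol too low. Comparing the two sides, the calculation gives a reaction energy of -29.8 kcal/mol in electronic energy at B3LYP-D3/TZVP in the gas phase (between the molecules of the two sides, each as the data set optimised it on its own). For the way back it gives a reverse barrier of 78.0 kcal/mol in electronic energy at B3LYP-D3/TZVP in the gas phase (above the product as the data set optimised it on its own).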